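Let us start with the groups on the ring, in the reaction as drawn: `N[c:2]1[c:6](N)[c:9](O)[nH][cH:1]1>>N[C:2]1=[C:6](N)[C:9]2(O)N[CH:1]12`. What do you see on the left? The reactant, `N[c:2]1[cH:1][nH][c:9](O)[c:6]1N`, is a pyrrole ring of five atoms: C1, C2, C6, C9 and a nitrogen that carries a hydrogen. C9 is bonded to that nitrogen and bears a hydroxy group. C6, its neighbour, bears an amino group, and C2, the next atom round the ring, bears a second amino group. C1 is the other neighbour of the ring nitrogen, and it bears a hydrogen. All four ring carbons take part, and three of them carry a group bonded through oxygen or nitrogen. The steps of its class are taken from two public data sets and computed anew: those in which the same pattern of bonds between the same elements forms, breaks and changes in order.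

Which atoms get joined? C1 and C9, the two carbons bonded to the ring nitrogen, have no direct bond in the reactant. C9-C1 forms, and it is the one new bond of the step. Does anything break? As drawn, no bond breaks, and every hydrogen stays on its atom. What becomes of the double bonds? Write the ring with alternating bonds, and you have double bonds at C9-C6 and C2-C1, with a single bond at C6-C2. C9-C6 drops to a single bond. C2-C1 drops to a single bond. C6-C2 rises to a double bond.

What stands on the right? The product, `N[C:2]1=[C:6](N)[C:9]2(O)N[CH:1]12`, has two new rings that share C9-C1: a three-membered ring of C1, C9 and the nitrogen, and a four-membered ring of C1, C2, C6 and C9. C9 bears the hydroxy group, C1 bears its hydrogen, and the two amino groups sit on the double bond between C2 and C6.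

Counted from the minimum at the reactant end of the path: electronic energies, gas phase, geometries from B3LYP-D3(BJ)/def2-SVP throughout. At M06-2X/def2-TZVP this step's barrier is 82.2 kcal/mol, at ωB97M-V/def2-TZVP 80.6 kcal/mol: a move by -1.6 kcal/mol. Its class, 60 steps computed alike, has a median of -1.2 kcal/mol for that change, with eight of ten from -1.9 kcal/mol to -0.7 kcal/mol: this step lies inside that span. What to allow for on a next step of this class computed alike: 0.7 kcal/mol around the barrier at M06-2X/def2-TZVP with the class's median added, as in eight of ten or more of these steps. For this step too the sum came within the allowance: 81.0 kcal/mol, 0.4 kcal/mol from its barrier at ωB97M-V/def2-TZVP; taken as it is, the barrier at M06-2X/def2-TZVP misses that at ωB97M-V/def2-TZVP by 1.6 kcal/mol; this step is itself among the 60 steps counted.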